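`C[C:1]1(C)[CH:7]=[CH:4][C:5](c2cc(F)cc(F)c2)=[CH:2][S:6]1`

Study note, groups first: C1 carries two methyl groups, and C5 carries a difluorophenyl group with both fluorines meta to the point of attachment. The step as drawn: `C[C:1]1(C)[CH:7]=[CH:4][C:5](c2cc(F)cc(F)c2)=[CH:2][S:6]1>>C[C:1](C)=[CH:7]/[CH:4]=[C:5](/c1cc(F)cc(F)c1)[CH:2]=[S:6]`. The step drawn here, read from left to right, is a six-electron ring opening of a 2H-thiopyran, in which the bond from sulfur to the saturated ring carbon breaks, to an open-chain thiocarbonyl compound with a cis middle double bond.

The left side is a molecule with one sulfur-containing six-membered ring. Walking round it from sulfur gives S6, C1, C7, C4, C5, C2 and back to S6. Sulfur has two carbon neighbours there, C1 and C2, each joined by a single bond. C1 has no hydrogen: its partners are the two methyl carbons, S6 and C7. C7, C4 and C2 each carry one hydrogen, and C5 has none. The double bonds of the ring are C7-C4 and C5-C2, with the single bond C4-C5 between them.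

The right side has no such ring: its atoms form an open chain running from C1 to S6. S6 stands at one end, with C2 as its one neighbour. C1 stands at the other end, now a double-bond carbon bearing the two methyl groups. S6-C1 is lost, and no new bond joins atoms that were unbonded on the left. C1-C7 rises to a double bond. C7-C4 drops to a single bond. C4-C5 rises to a double bond, the middle one of the chain. C5-C2 drops to a single bond. S6-C2 rises to a double bond. On the right, C5 has C4, C2 and the difluorophenyl group as its partners.

One set of geometries, optimised at B3LYP-D3(BJ)/def2-SVP, serves both levels; a reaction energy is the difference between the reactant and the product, each at its lowest located minimum; the comparison is of electronic energies in the gas phase. At B3LYP-D3(BJ)/def2-SVP this step's reaction energy is 13.8 kcal/mol; at ωB97M-V/def2-TZVP it is 19.8 kcal/mol: a shift of +6.0 kcal/mol. For this class (290 counted steps), the median shift is +5.6 kcal/mol, with eight of ten between +3.8 kcal/mol and +7.0 kcal/mol; this step, one of those counted, lies inside that span. Given a further step of the class, its reaction energy at B3LYP-D3(BJ)/def2-SVP plus 5.6 kcal/mol stands for the one at ωB97M-V/def2-TZVP, with a margin of 1.8 kcal/mol (how far that span reaches from its median); the margin is on the shift between the two levels alone, not on how accurate either level is. Worked on this step, 13.8 kcal/mol plus 5.6 kcal/mol makes 19.4 kcal/mol, against 19.8 kcal/mol at ωB97M-V/def2-TZVP, 0.4 kcal/mol away, inside the margin.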